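In `C[Si](C)(C)C[C@H:9]1[CH:3]=[CH:7][C:4]1=O>>C[Si](C)(C)C/[CH:9]=[CH:3]/[CH:7]=[C:4]=O` no bond has to be made between atoms that were apart, and one has to be broken: C4-C9. The reactant is a four-membered ring ketone with one double bond in the ring. Going round that ring, the carbonyl carbon C4 is joined to C7, C7 is doubly bonded to C3, C3 is joined to the saturated carbon C9, and C9 closes back to C4. C9 is the stereocentre of the molecule: it bears one hydrogen and a methylene group, and that methylene group carries a trimethylsilyl group. C3 and C7 each bear one hydrogen, and C4 bears the ketone oxygen. When that one bond breaks, the ring opens and gives an open-chain ketene. C3-C9 rises to a double bond, drawn in the (E) form, and C9 now bears its hydrogen, the silyl-bearing methylene group and that double bond. C7-C3 drops to a single bond. C4-C7 rises to a double bond, and C4 now bears two double bonds, one to C7 and one to oxygen.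

Of this reaction's class 33 reactions are computed by us and summarised on a card (the numbers of one class's reactions, counted together); each is, as drawn, an electrocyclic ring opening of a cyclobutenone to a vinylketene; all of them start from a cyclobutenone with one group or two groups at position 4 and a substituted alkyl group at position 2, 3 or 4; the card takes, of each reaction, the path that forms the new stereogenic double bond in the (E) form. The setting: electronic energy, ωB97M-V/def2-TZVP//B3LYP-D3(BJ)/def2-SVP, the gas phase; a barrier is measured from the minimum at the reactant end of the path. From 26.1 kcal/mol to 30.9 kcal/mol run the middle eight tenths of the card's barriers; the median of all is 28.2 kcal/mol. With each member left out in turn, the median of the others misses its barrier by 1.8 kcal/mol on the mean and comes within two kcal/mol for 67% of them. Made without this reaction, the estimate is 28.3 kcal/mol. For this reaction the calculation gives a barrier of 26.1 kcal/mol. Among the card's barriers this one lies at the lower edge of the span that holds eight of ten, within 0.1 kcal/mol of that end. The estimate is 2.2 kcal/mol too high; this miss is about as large as the card's mean error, 1.8 kcal/mol. At the saddle point, C4-C9 spans 2.08 Å to 2.17 Å over the card's middle eight tenths, is estimated at 2.13 Å and calculated at 2.08 Å.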